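`CS[C:1]([O:3][CH2:5][CH:8]=[CH2:7])=[CH2:9]`

Two bonds carry this step: C9-C7 forms and O3-C5 breaks. The reactant `CS[C:1]([O:3][CH2:5][CH:8]=[CH2:7])=[CH2:9]` joins an allyl group through O3 to C1, the carbon that also bears the methylthio group and the terminal methylene C9. In the product `CS[C:1](=[O:3])[CH2:9][CH2:7][CH:8]=[CH2:5]` the carbon chain runs from C1 through C9 and C7 to C8 and C5. Along with the two bonds named, C1-O3 rises to a double bond and C5-C8 rises to a double bond, while C9-C1 drops to a single bond and C8-C7 drops to a single bond. At the transition state the reacting atoms form a ring of six atoms, in a chair shape. Everything happens within one molecule.

How high is the saddle point above the reactant, and how does the answer depend on what kind of energy is quoted and on where the count begins? A convention is needed at this point: unless something else is named, an energy here is an electronic energy at ωB97M-V/def2-TZVP on geometries from B3LYP-D3(BJ)/def2-SVP in the gas phase, and a barrier is counted from the reactant at its lowest located minimum. On that footing the computed climb is a 25.7 kcal/mol barrier in electronic energy above the reactant at its lowest located minimum at ωB97M-V/def2-TZVP//B3LYP-D3(BJ)/def2-SVP in the gas phase.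

The kind of energy is varied next, one correction at a time. For the vibrational ground state, going from electronic energy to electronic energy with zero-point energy at B3LYP-D3(BJ)/def2-SVP in the gas phase moves the barrier, counted from the reactant at its lowest located minimum, by 0.9 kcal/mol, which counts as about the same. The resulting value is a 24.8 kcal/mol barrier in electronic energy with zero-point energy above the reactant at its lowest located minimum at ωB97M-V/def2-TZVP//B3LYP-D3(BJ)/def2-SVP in the gas phase. With the thermal terms included, going from electronic energy to enthalpy at B3LYP-D3(BJ)/def2-SVP in the gas phase lowers the barrier, counted from the reactant at its lowest located minimum, by 1.4 kcal/mol. The calculation then places the saddle point at a 24.3 kcal/mol barrier in enthalpy above the reactant at its lowest located minimum at ωB97M-V/def2-TZVP//B3LYP-D3(BJ)/def2-SVP in the gas phase.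

What does the free energy look like once the soft vibrations are handled differently? In the treatment after Grimme the entropy of each vibration is interpolated between that of a harmonic oscillator and that of a free rotor, leaning toward the rotor as the vibration becomes softer, while zero-point energy and enthalpy remain harmonic. With it the optimised structures yield a 25.6 kcal/mol barrier in free energy (low modes after Grimme, 1 atm) above the reactant at its lowest located minimum at ωB97M-V/def2-TZVP//B3LYP-D3(BJ)/def2-SVP in the gas phase. Changing the standard state leaves a 25.6 kcal/mol barrier in free energy (low modes after Grimme, 1 M) above the reactant at its lowest located minimum at ωB97M-V/def2-TZVP//B3LYP-D3(BJ)/def2-SVP in the gas phase.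

The starting point of the count is a separate matter. The path that leads from the saddle point back toward the reactant ends in a minimum of its own. For the same saddle point the calculation has a 24.4 kcal/mol barrier in electronic energy above the minimum at the reactant end of the path at ωB97M-V/def2-TZVP//B3LYP-D3(BJ)/def2-SVP in the gas phase.

Returning to the reactant at its lowest located minimum and to the plain harmonic treatment, going from electronic energy to free energy (harmonic, 1 atm) at B3LYP-D3(BJ)/def2-SVP in the gas phase moves the barrier, counted from the reactant at its lowest located minimum, by 0.3 kcal/mol, which counts as about the same. The free-energy figure of this case is a 26.0 kcal/mol barrier in free energy (harmonic, 1 atm) above the reactant at its lowest located minimum at ωB97M-V/def2-TZVP//B3LYP-D3(BJ)/def2-SVP in the gas phase.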